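Start with what is drawn. The reactant `[H]/N=[C:8]1\[O:6][CH2:9][C@@H:7]1N` is a four-membered ring made of O6, C8, C7 and C9. C8 sits between the ring oxygen O6 and C7, and it carries an imine nitrogen outside the ring. C7 bears an amino group. C9 is a plain methylene, joined to O6 on one side and to C7 on the other. The products are `N[CH:7]=[CH2:9]` and `N=[C:8]=[O:6]`, so the ring has to be cut across: C7-C8 breaks and C9-O6 breaks. In the drawn products C7-C9 rises to a double bond, and O6-C8 rises to a double bond as well. The whole change reads `[H]/N=[C:8]1\[O:6][CH2:9][C@@H:7]1N>>N[CH:7]=[CH2:9].N=[C:8]=[O:6]`.

What would one make of this from the drawing alone? The forecaster reasoned that splitting a four-membered ring in a single even motion should be unfavourable on orbital grounds, so that the two cuts should come in two stages through one saddle point. It argued that stretching C7-C8 would place positive character on C7, where the amino lone pair could support it. The forecaster thought that C8 could spread whatever develops there over its oxygen and nitrogen neighbours. A cut at C9-O6 would, to the forecaster, leave the methylene carbon short of electrons with no neighbour to help. C7-C8 was therefore expected to change before C9-O6. For the height of the climb the forecaster reasoned that the loss of a carbon-carbon bond should be eased by opening the small ring and by the two new double bonds, and it guessed a value on those grounds. The saddle point was expected to be central between ring and fragments.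

Now the computed path, walked from the ring toward the fragments. Two conventions are needed beforehand: energies are given in electronic energy at B3LYP-D3(BJ)/def2-SVP in the gas phase, unless something else is named, and a barrier is counted from the minimum at the reactant end of the path. Also, bond orders are Wiberg bond orders in the IAO basis and charges are IAO charges.

The thing to look at near the ring end is where the two ring bonds stand. 2% into the stretch of the path in which the bonds change, the electronic energy at B3LYP-D3(BJ)/def2-SVP in the gas phase stands at 19.5 kcal/mol above the minimum at the reactant end of the path; C7-C8 is 1.52 Å long (bond order 0.92), C9-O6 is 1.75 Å long (0.82).

The next question is how high the path goes. At its top the calculation gives a 51.1 kcal/mol barrier in electronic energy above the minimum at the reactant end of the path at B3LYP-D3(BJ)/def2-SVP in the gas phase. A single-point check on the same geometry yields a 54.6 kcal/mol barrier in electronic energy above the minimum at the reactant end of the path at ωB97M-V/def2-TZVP//B3LYP-D3(BJ)/def2-SVP in the gas phase. Against that height, the blind forecast of 36.0 kcal/mol for the barrier in electronic energy above the minimum at the reactant end of the path at B3LYP-D3(BJ)/def2-SVP in the gas phase was 15.1 kcal/mol too low.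

Where does this top lie along the stretch in which the bonds change? The transition state lies at 47% of the stretch of the path in which the bonds change. On its position, the blind forecast that the transition state would be central holds: judged by how far the bond changes have come, the transition state is central.

How do the two cuts compare there? C9-O6 is further along than C7-C8 at the transition state. C9-O6 reaches half of its change at 38% of the stretch of the path in which the bonds change, and C7-C8 reaches half of its change at 51% of that stretch. As to the sequence, the blind forecast that C7-C8 would change before C9-O6 along the path has the numbers leaning against it: they put C9-O6 ahead, though not by enough on every measure for a firm call.

Then there is the overall form of the profile. The forecast that the path would run in two stages does not hold: the path runs in one stage.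

What remains is the far end, where the same two distances tell how separate the enamine and the isocyanic fragment are. 96% into the stretch of the path in which the bonds change, the electronic energy at B3LYP-D3(BJ)/def2-SVP in the gas phase stands at 14.3 kcal/mol above the minimum at the reactant end of the path; C7-C8 is 2.27 Å long (bond order 0.08), C9-O6 is 2.43 Å long (0.03).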